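`N#C[C:7]#[N+:6][O-:1].C[C:9](c1ncco1)=[S:8]`

What does swapping one group on C7 do to this ring closure: does it touch the barrier, and which of the two new bonds responds?

The cyano member is drawn as `N#C[C:7]#[N+:6][O-:1].C[C:9](c1ncco1)=[S:8]>>C[C@:9]1(c2ncco2)[O:1][N:6]=[C:7](C#N)[S:8]1`. The ethyl member starts from `CC[C:7]#[N+:6][O-:1]` and meets the same partner, `C[C:9](=[S:8])c1ncco1`. In both reactions a chain of three atoms, C7, N6 and O1, meets the carbon-sulfur double bond of the partner, made up of S8 and C9. The methyl group and the heterocycle on C9 are the same in both reactions, and neither changes a bond as drawn. Two bonds form, C7-S8 and O1-C9, and a new five-membered ring closes. S8-C9 drops to a single bond, and N6-C7 drops from a triple to a double bond.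

The swap sits right on a reacting atom: C7 is the atom that gains the bond to S8. The cyano and ethyl groups themselves stay intact from start to end.

How high is the barrier with each group? Does the change show up in the bond at C7, in the bond at the other end of the chain, or in both? And where does the step end?

Energies come first. The level is ωB97M-V/def2-TZVP//B3LYP-D3(BJ)/def2-SVP in the gas phase, the energies are given in electronic energy and a barrier is counted from the separated molecules, unless something else is named. In the calculation, from the cyano member to the ethyl member the barrier in electronic energy above the separated molecules at ωB97M-V/def2-TZVP//B3LYP-D3(BJ)/def2-SVP in the gas phase goes down by 4.1 kcal/mol, from 7.6 kcal/mol to 3.5 kcal/mol.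

Now the two transition states. The bond orders are of Wiberg's kind, in the IAO basis, at B3LYP-D3(BJ)/def2-SVP. The changed group stands on C7. The next bond to ask about is C7-S8. Here the two members are about the same in the C7-S8 distance and the share of its change in bond order that C7-S8 has made, all at the transition state.

The other new bond is O1-C9, and O1 stands two bonds away from C7. How long is it in each member? O1-C9 at the transition state of the cyano member, 2.60 Å, is longer than that bond at the transition state of the ethyl member, 2.42 Å. And how far has that bond come? O1-C9 has covered 14% of the way to its product bond order at the transition state of the cyano member, and O1-C9 has covered 19% of the way to its product bond order at the transition state of the ethyl member.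

Which new bond has come further in the cyano member? At the transition state of the cyano member, C7-S8 is further along than O1-C9. And where on the path do the two saddle points stand? The transition state is early in both members.

With the ring closed, the calculation has it that the reaction energy in electronic energy between the separate, relaxed molecules of the two sides at ωB97M-V/def2-TZVP//B3LYP-D3(BJ)/def2-SVP in the gas phase for the cyano member, -43.9 kcal/mol, and that for the ethyl member, -44.4 kcal/mol, are about the same. Computed a second way, the barrier in electronic energy above the separated molecules at B3LYP-D3(BJ)/def2-SVP in the gas phase for the ethyl member, -1.2 kcal/mol, is lower than that for the cyano member, 3.7 kcal/mol.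

Which distance at the transition state goes along with the barrier in this pair?

In this pair the lower barrier in electronic energy above the separated molecules at ωB97M-V/def2-TZVP//B3LYP-D3(BJ)/def2-SVP in the gas phase goes with the shorter O1-C9 distance at the transition state.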